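How high is the barrier when a palladium alkyl hands a hydrogen to its metal, and how far can that figure be trusted? The case under discussion is this step: `[Pd:3]([CH2:4][CH2:1]c1ccccc1CN1C(CS/C1=N\N=C1CCCC1)=O)(<-[P:2](C1CCCCC1)(C1CCCCC1)C1CCCCC1)[Br:6]>>[PdH:3]<-1([Br:6])(<-[CH:1](=[CH2:4]1)c1ccccc1CN1/C(=N/N=C2CCCC2)SCC1=O)<-[P:2](C1CCCCC1)(C1CCCCC1)C1CCCCC1` The step is the loss of a beta hydrogen from a palladium alkyl to the metal. The account below draws on a single computational treatment. The source of both geometries and energies is OrbMol v2, a neural network potential. Reading the drawing begins with its conventions. An arrow marks a ligand atom that lends electrons to the metal, and arrows from neighbouring carbons stand together for one side-on hold. The ligands of Pd3 at the start include tricyclohexylphosphine and bromide. The third partner of Pd3 is C4, a methylene carbon bonded to C1, and C1 carries a benzene ring. The neighbouring ring position holds a methylene group leading to the nitrogen of a five-membered ring with sulfur and a carbonyl group; that ring bears a nitrogen-nitrogen chain ending on a cyclopentane ring. This whole arm carries no labels in the step. Which atoms change partners? By the drawing, Pd3-H1 forms, and C1-H1 breaks; C1 joins Pd3 as part of the bound alkene. Does the hydrogen already reach the metal before the step begins? The drawing leaves it out, but at the start H1 and C1 are already held by Pd3, an agostic contact. Which atoms face each other across Pd3? On Pd3, C4 lies opposite P2 at the start and the former H1 opposite Br6 at the end; forms with the ligands rearranged were not computed. How far has the hydrogen travelled along the path, and does C1 stay on the metal? C1-H1 is 1.21 Å at the start and 1.63 Å in the transition state, and Pd3-C1 moves from 2.32 Å at the start to 2.28 Å at the saddle point. Where does the hydrogen settle? At the transition state Pd3-H1 is 1.57 Å, at the end 1.53 Å. What becomes of the carbon pair as the alkene forms? Pd3-C4 passes from 2.02 Å at the start to 2.13 Å at the saddle and to 2.30 Å at the end, and C4-C1 is 1.48 Å at the start, 1.40 Å in the transition structure and 1.36 Å at the end. How do the two remaining ligands respond? At the start Pd3-P2 is 2.37 Å, at the saddle point 2.31 Å, at the end 2.26 Å, and Pd3-Br6 passes from 2.46 Å through 2.51 Å in the transition state to 2.56 Å. How does the hydrogen swing relative to phosphorus? The angle P2-Pd3-H1 goes from 94° at the saddle to 83° at the end. OrbMol v2 aims to copy ωB97M-V/def2-TZVPD; a small network taught at this level on like steps corrected the electronic energies. The energies now follow on this footing. Numbers mean gas-phase electronic energy, counted from the starting minimum. The step passes through a saddle point 1.2 kcal/mol above the start. The barrier comes from one initial conformer. Does the step run downhill? Counted from the start, the final form is 2.7 kcal/mol lower. How firm is the barrier? In one direction, forward or back, the barrier lies near the method's error. What does the count leave aside? The electronic energies include no zero-point energy, while a hydrogen moves in this step.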